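Start with what the forecaster could see: the two structures, the list of bonds that change, the method and the medium. What it could not see was a single number from the calculation, so you are in the same position for the next few minutes. The step as drawn is `c1coc([C:6]2=[CH:8][C@@H:2]([SiH3:4])[CH:1]=[CH:7]2)n1>>c1coc([C:6]2=[CH:7][C@H:1]([SiH3:4])[CH:2]=[CH:8]2)n1`.

What can you read off these structures? On the left, Si4 is bonded to ring carbon C2, and C2 is bonded in turn to C1 and C8. On the right, Si4 is bonded to C1. The ring double bonds on the left are C6-C8 and C1-C7, and those on the right are C7-C6 and C2-C8. The oxazolyl group stays on C6 on both sides. So Si4-C2 breaks and Si4-C1 forms. C2-C8 and C7-C6 each rise to a double bond, and C1-C7 and C6-C8 each drop to a single bond.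

As drawn, from left to right, this step is a [1,5]-sigmatropic shift of a silyl group around a cyclopentadiene ring.

What did the forecaster make of this? It reasoned that the large diffuse valence orbitals of silicon could bridge two carbons at once. It reasoned that a long carbon-silicon bond should be cheap to stretch partway. And what about the oxazolyl group on C6? The forecaster argued that this group would be conjugated with one ring double bond on the left and with another on the right. It concluded that the group should stabilize both ends about equally and should bias the step in neither direction.

From there the forecaster expected a central transition state. Silicon should stand about equally far from C1 and C2, with each partial bond stretched beyond a normal single bond. The forecaster thought that silicon would stay bonded to both carbons throughout the shift. It also thought the oxazolyl ring would stabilize the delocalized ring at the top of the path, so the barrier should be low.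

Now turn to the calculation, and take the bond that breaks. How far does it stretch? The optimised structures have Si4-C2 at 1.92 Å at the reactant end of the path and Si4-C2 at 2.17 Å at the transition state. The forecast of 2.22 Å for Si4-C2 was 0.05 Å too long, which counts as a hit.

And across the ring? The calculation has Si4-C1 at 2.16 Å and Si4-C1 at 1.92 Å at the product end of the path. For the bond that forms, the blind forecast of 2.22 Å for Si4-C1 at the transition state was 0.06 Å too long, which counts as a hit. Si4-C1 at the transition state, 2.16 Å, and Si4-C2, 2.17 Å, are about the same.

What motion carries silicon across? The transition state has a single imaginary frequency of 368i cm-1. Si4-C1 makes up 49% of the stretching of the two forming and breaking bonds in the imaginary mode, and Si4-C2 makes up 51% of the stretching of the two forming and breaking bonds in the imaginary mode.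

Next you want to know how the bonding looks at that point. For the numbers that come now, the bond orders are of Wiberg's kind, in the IAO basis and the charges are IAO charges, at B3LYP-D3(BJ)/def2-SVP. The two partial bonds to silicon appear as Si4-C1 with a bond order of 0.43 at the transition state and Si4-C2 with a bond order of 0.42. Around the ring you find C2-C8 with a bond order of 1.36 and C7-C6 with a bond order of 1.38. The other pair of ring bonds shows C1-C7 with a bond order of 1.36 and C6-C8 with a bond order of 1.37.

Where does the charge sit? Take the carbon that silicon leaves: the step starts from a charge of -0.35 e on C2 at the reactant end of the path and passes through a charge of -0.24 e on C2 at the transition state. The carbon that receives silicon starts from a charge of -0.16 e on C1 at the reactant end of the path and passes through a charge of -0.24 e on C1 at the transition state. Silicon itself carries a charge of 0.65 e on Si4 at the reactant end of the path and then a charge of 0.68 e on Si4 at the transition state.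

How far have the two bonds to silicon come? Si4-C1 stands at 51% of its change in bond order, and Si4-C2 stands at 51% of its change in bond order. The two forming and breaking bonds have made 51% of their change in bond order on average, with a synchronicity of 1.00 at the transition state. The path runs in one stage. On the position of the transition state, the blind forecast that the transition state would be central holds: this is a central transition state.

That leaves the energies. For these, barriers are counted from the minimum at the reactant end of the path; unless something else is named they are given in electronic energy, in the gas phase, at ωB97M-V/def2-TZVP//B3LYP-D3(BJ)/def2-SVP. How do the two structures compare? The calculation gives a reaction energy of 0.6 kcal/mol in electronic energy between the minima at the two ends of the path at ωB97M-V/def2-TZVP//B3LYP-D3(BJ)/def2-SVP in the gas phase. And how high is the climb? The calculation assigns this step a barrier in electronic energy above the minimum at the reactant end of the path at ωB97M-V/def2-TZVP//B3LYP-D3(BJ)/def2-SVP in the gas phase that comes to 12.8 kcal/mol. The blind forecast of 15.5 kcal/mol for the barrier in electronic energy above the minimum at the reactant end of the path at ωB97M-V/def2-TZVP//B3LYP-D3(BJ)/def2-SVP in the gas phase was 2.7 kcal/mol too high.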